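`[H]/N=[C:8](\[C:7](C)=[NH+:5]/[CH2-:1])[CH2:4]C`

Two sigma bonds carry this step: C1-C4 forms and C4-C8 breaks. The whole change reads `[H]/N=[C:8](\[C:7](C)=[NH+:5]/[CH2-:1])[CH2:4]C>>C[C:7](=[C:8]=N)[NH:5][CH2:1][CH2:4]C`.

What do the drawn structures say about the starting point? In `[H]/N=[C:8](\[C:7](C)=[NH+:5]/[CH2-:1])[CH2:4]C` the methylene carbon C1 bears a formal negative charge and is drawn with a double-bonded neighbour pattern through the positively charged N5, which in turn is double-bonded to C7. C7 carries a methyl group and is joined to C8, the imine carbon. C8 holds the ethyl group through C4.

Where does the ethyl group end up? In `C[C:7](=[C:8]=N)[NH:5][CH2:1][CH2:4]C` C4 is attached to C1, so the ethyl group has left C8 and lengthened the methylene end into a propyl chain on N5. The formal charges on C1 and N5 are gone. N5-C7 drops to a single bond, C7-C8 rises to a double bond, and C8 remains double-bonded to its own nitrogen, so C8 now sits between two double bonds.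

On which geometries do the energies rest? The saddle point and the minima on both sides of it were optimised at B3LYP-D3(BJ)/def2-SVP in the gas phase; every other level named below is a single point on those structures. As for the convention, barriers are counted from the minimum at the reactant end of the path; unless something else is named they are given in electronic energy, in the gas phase, at B3LYP-D3(BJ)/def2-SVP.

How high is the barrier for moving a carbon group from C8 to C1, and what does each level make of it? Taking the levels in turn, with the saddle point and the minima on both sides kept as optimised at B3LYP-D3(BJ)/def2-SVP, the barrier in electronic energy above the minimum at the reactant end of the path in the gas phase comes to 53.2 kcal/mol at B3LYP-D3(BJ)/def2-SVP, 53.6 kcal/mol at B3LYP/def2-SVP, 52.5 kcal/mol at M06-2X/def2-TZVP and 51.1 kcal/mol at ωB97M-V/def2-TZVP.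

What is the energy balance between the two ends of the path? At the level of the geometries the step has a reaction energy in electronic energy between the minima at the two ends of the path at B3LYP-D3(BJ)/def2-SVP in the gas phase that comes to -8.8 kcal/mol. Leaving out the dispersion term gives a reaction energy in electronic energy between the minima at the two ends of the path at B3LYP/def2-SVP//B3LYP-D3(BJ)/def2-SVP in the gas phase that comes to -10.4 kcal/mol. The next level yields a reaction energy in electronic energy between the minima at the two ends of the path at M06-2X/def2-TZVP//B3LYP-D3(BJ)/def2-SVP in the gas phase that comes to -14.2 kcal/mol. The final level yields a reaction energy in electronic energy between the minima at the two ends of the path at ωB97M-V/def2-TZVP//B3LYP-D3(BJ)/def2-SVP in the gas phase that comes to -15.8 kcal/mol.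

How does each barrier stand against that of the geometries' own level? For the first of the other levels, in electronic energy in the gas phase, the change from B3LYP-D3(BJ)/def2-SVP to B3LYP/def2-SVP//B3LYP-D3(BJ)/def2-SVP moves the barrier, counted from the minimum at the reactant end of the path, by 0.4 kcal/mol, which counts as about the same. For the second, in electronic energy in the gas phase, the change from B3LYP-D3(BJ)/def2-SVP to M06-2X/def2-TZVP//B3LYP-D3(BJ)/def2-SVP moves the barrier, counted from the minimum at the reactant end of the path, by 0.7 kcal/mol, which counts as about the same. For the third, in electronic energy in the gas phase, the change from B3LYP-D3(BJ)/def2-SVP to ωB97M-V/def2-TZVP//B3LYP-D3(BJ)/def2-SVP lowers the barrier, counted from the minimum at the reactant end of the path, by 2.1 kcal/mol.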